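Bonds to make and break in `C/[N+:1]([CH2-:5])=[CH:8]/C#N.COC[C:9]#[CH:6]>>COC[C:9]1=[CH:6][CH2:5][N:1](C)[C@@H:8]1C#N`: C8-C9 forms, C5-C6 forms, and nothing breaks outright as drawn. Now the two partners, for later reference. The first is a small open-chain molecule, neutral overall, with separated formal charges. N1 carries the plus charge and a methyl group. It has a single link to C5, a methylene end that carries the minus charge, and a double link to C8. C8 bears one hydrogen and the cyano group, so the two carbon ends of this three-atom unit differ: one is bare, the other substituted. The second partner is a terminal alkyne with a methoxymethyl group on C9, while C6 bears the terminal hydrogen. In the product, C9 and C6 keep a double link in place of their triple one, and N1 and C8 keep a single link. The formal charges are gone, and C8 is now a stereocentre. The new ring has five members, one of them nitrogen.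

This reaction's class has a card (the numbers of one class's reactions, counted together), which rests on 33 reactions of our own computing; each is, as drawn, a 1,3-dipolar cycloaddition of an azomethine ylide to an alkyne; all of them pair an azomethine ylide with a terminal alkyne; where a reaction has more than one path, the card counts the one that bonds the substituted carbon of the alkyne to the substituted carbon end of the dipole and takes the dipole in the form with the group on its substituted carbon end trans to its N-methyl group; they have 8 to 11 non-hydrogen atoms in all. Measured from the separated molecules, every barrier here is an electronic energy at ωB97M-V/def2-TZVP//B3LYP-D3(BJ)/def2-SVP in the gas phase. From -1.0 kcal/mol to 3.8 kcal/mol run the middle eight tenths of the card's barriers; the median of all is 1.0 kcal/mol; a minus sign means a saddle point that lies below the separated molecules. Tried on its own members, each left out in turn, the median of the others misses the calculated barrier by 1.9 kcal/mol on the mean; 58% of these estimates lie within two kcal/mol. The estimate for this reaction is 0.9 kcal/mol: the median of the members beside it. For this reaction the calculation gives a barrier of 1.3 kcal/mol. Of the card's barriers eight in ten fill a range, and this one lies inside it. At 0.4 kcal/mol too low, the estimate's miss is smaller than the card's mean error of 1.9 kcal/mol. The card tells the two forming bonds by their length: in each of its reactions the shorter one and the longer one; at the saddle point, eight of ten of the card's reactions show the shorter forming bond (C5-C6 here) at 2.29 Å to 2.53 Å; estimate 2.44 Å, calculation 2.32 Å; eight of ten of the card's reactions show the longer forming bond (C8-C9 here) at 2.52 Å to 2.72 Å; estimate 2.61 Å, calculation 2.57 Å.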